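Start with the groups on and beside the reacting atoms in `CCC[C:6]1=[CH:1][CH2:4][C:10](C)=[CH:3][CH2:9]1>>CCC[c:6]1[cH:1][cH:4][c:10](C)[cH:3][cH:9]1.[H][H]`. As drawn, from left to right, this step is a loss of dihydrogen from a cyclohexa-1,4-diene to an arene.

Which atoms do you watch? Watch C4 and C9, the two saturated ring carbons of `CCC[C:6]1=[CH:1][CH2:4][C:10](C)=[CH:3][CH2:9]1`. Each is a methylene: C4 bears H4 and another hydrogen, and C9 bears H9 and another hydrogen. What stands next to them? C4 has C1 on one side, a ring carbon with one hydrogen, and C10 on the other, which carries the methyl group. C9 has C3 on one side, also a ring carbon with one hydrogen, and C6 on the other, which carries the propyl group. So you find each methylene between one substituted and one unsubstituted alkene carbon. Go round the ring and you meet C6, C1, C4, C10, C3 and C9, six carbons in all. C1 and C6 lie between C4 and C9 on one side, and C10 and C3 lie between them on the other.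

Which bonds break? Two do: H4-C4 and C9-H9 break. Which bond forms? One does: H4-H9 forms, and that gives you dihydrogen, `[H][H]`. What happens in the ring? You can see that it keeps all its carbons. C4-C1, C4-C10, C6-C9 and C9-C3 are single bonds on the left, and each gains double-bond character. C1-C6 and C3-C10 are double bonds on the left, and each drops to a ring bond of the arene. What is new in `CCC[c:6]1[cH:1][cH:4][c:10](C)[cH:3][cH:9]1` is the benzene ring, in which C4 and C9 each bear a single hydrogen.

In this class one molecule passes through the saddle point; level, geometries and harmonic frequencies: B3LYP-D3(BJ)/def2-SVP, gas phase; both barriers count from the reactant at its lowest located minimum. Zero-point energy is what a molecule's vibrations keep at absolute zero; a barrier takes in its change from starting point to saddle point. The barrier goes from 46.5 kcal/mol in electronic energy to 42.0 kcal/mol with zero-point energy: by -4.5 kcal/mol. Over 74 counted reactions of the class: a median of -4.6 kcal/mol, -5.0 kcal/mol to -4.4 kcal/mol for four in five. A margin of 0.4 kcal/mol around the electronic barrier less 4.6 kcal/mol took in at least four in five of these reactions: keep it for a further reaction. What the median correction gives here, 41.9 kcal/mol, misses the computed 42.0 kcal/mol by 0.1 kcal/mol: inside the margin.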